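What can be read from the drawing alone, before any calculation is consulted? The reaction as drawn is `CC(C)/[CH:9]=[S+:5]/[O-:7].C[C:1]#[C:2]c1ncco1>>CC(C)[C@@H:9]1[S:5][O:7][C:2](c2ncco2)=[C:1]1C`. On the left, C9 carries an isopropyl group and one hydrogen and is double-bonded to S5. S5 bears the positive charge, and O7, attached to S5, bears the negative one. In the alkyne, C1 carries a methyl group. C2 carries an oxazole ring, joined through the ring carbon that stands between its nitrogen and its oxygen.

As drawn, from left to right, this step is a 1,3-dipolar cycloaddition of a sulfine (a thiocarbonyl oxide) to an alkyne.

Which bonds have to change? C9-C1 forms and O7-C2 forms, and these two new bonds close a ring made of C9, C1, C2, O7 and S5. C9-S5 drops to a single bond. C1-C2, triple on the left, is drawn double on the right. The formal charges on S5 and O7 are absent from the drawn product. The isopropyl group stays on C9, the methyl group on C1 and the oxazole ring on C2.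

That is all the drawing offers: it holds no distance and no energy. Three questions remain open. Where on the path does the transition state lie? How high is the barrier, and does one method alone have to be trusted for it? And do C9-C1 and O7-C2 change together, or one after the other?

Any number needs its terms fixed before it can be weighed. By bond order is meant the Wiberg bond order in the IAO basis, by charge the IAO charge. Barriers are counted from the complex of the two partners; unless something else is named they are given in electronic energy, in the gas phase, at B3LYP-D3(BJ)/def2-SVP.

Take the position of the saddle point, since everything else is judged against it. The transition state lies at 36% of the stretch of the path in which the bonds change. The two contacts between the partners are the thing to inspect at that spot, and at 36% of the stretch of the path in which the bonds change the electronic energy at B3LYP-D3(BJ)/def2-SVP in the gas phase is 20.6 kcal/mol above the complex of the two partners, with C9-C1 at 2.15 Å (bond order 0.39), O7-C2 at 2.29 Å (0.23). Early or late, then? Judged by how far the bond changes have come, the transition state is early.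

Now the height, which a careful reader will want from two methods. The saddle point carries a barrier of 20.6 kcal/mol in electronic energy above the complex of the two partners at B3LYP-D3(BJ)/def2-SVP in the gas phase. Beside it stands a barrier of 28.5 kcal/mol in electronic energy above the complex of the two partners at ωB97M-V/def2-TZVP//B3LYP-D3(BJ)/def2-SVP in the gas phase.

That leaves the sequence of the two new bonds. Do they move as one? Along the path O7-C2 lags behind C9-C1. One statement of order is worth pinning down bond by bond: where does each reach the midpoint of its change? C9-C1 is half changed at 43% of the stretch of the path in which the bonds change, and O7-C2 is half changed at 62% of that stretch. Does the path break into separate stages along the way? The path has a single stage.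

Past the saddle point, the same two contacts need reading again: at 74% of the stretch of the path in which the bonds change the electronic energy at B3LYP-D3(BJ)/def2-SVP in the gas phase is 3.9 kcal/mol below the complex of the two partners, with C9-C1 at 1.66 Å (bond order 0.90), O7-C2 at 1.84 Å (0.69). At 74% of that stretch the path is not yet at its end: the energy there lies 52.8 kcal/mol above the minimum at the product end of the path. The calculation gives a reaction energy of -56.7 kcal/mol in electronic energy between the minima at the two ends of the path at B3LYP-D3(BJ)/def2-SVP in the gas phase. Oxidised sulfur needs a larger basis than def2-SVP. On the same geometries the more reliable ωB97M-V/def2-TZVP gives this step a reaction energy of -47.7 kcal/mol.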